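Notes to self on the carboxyl shift in `C[C:5]1=[N:7][O:8][C:1](C)([C:2](=O)O)C1`. The smallest ring at the saddle point has four members: the reacting atoms C1, C2 and C5, and the spectator methylene carbon. The atoms whose bonds change are C1, C2, C5, N7 and O8. For the numbering I keep the labelled reaction next to me: `C[C:5]1=[N:7][O:8][C:1](C)([C:2](=O)O)C1>>C[C@:5]1([C:2](=O)O)C[C-:1](C)[O+:8]=[N:7]1`.

What the drawings say. In the reactant C1 is a ring carbon that carries a methyl group, the carboxylic acid carbon C2 and the ring oxygen O8. C5 is the other methyl-bearing ring carbon, and it is double-bonded to N7. A methylene group links C1 and C5 on one side of the five-membered ring, and the O8 and N7 pair links them on the other side. In the step C1-C2 breaks and C2-C5 forms, so the acid group moves across the ring from one methyl-bearing carbon to the other. C5-N7 drops to a single bond. The product `C[C-:1]1C[C@:5](C)([C:2](=O)O)[N:7]=[O+:8]1` is drawn with a negative formal charge on C1 and a positive one on O8, and with a double bond between O8 and N7. C5 becomes a stereocentre with four different neighbours.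

All stationary points were optimised at B3LYP-D3(BJ)/def2-SVP, and the other levels are single points on those structures. The open questions: how high is the barrier for this migration, what does the product cost, and how does each number move when the level changes?

Convention before any number: energies are given in electronic energy at B3LYP-D3(BJ)/def2-SVP in the gas phase, unless something else is named, and a barrier is counted from the minimum at the reactant end of the path.

Barriers, going from one level to the next: keeping the structures of the saddle point and of the minima on both sides as B3LYP-D3(BJ)/def2-SVP gave them, the barrier in electronic energy above the minimum at the reactant end of the path in the gas phase is 61.4 kcal/mol at B3LYP-D3(BJ)/def2-SVP, 62.0 kcal/mol at B3LYP/def2-SVP and 65.6 kcal/mol at M06-2X/def2-TZVP.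

Now the reaction energies. At the level of the geometries the calculation gives a 40.0 kcal/mol reaction energy in electronic energy between the minima at the two ends of the path at B3LYP-D3(BJ)/def2-SVP in the gas phase. The next level gives a 40.1 kcal/mol reaction energy in electronic energy between the minima at the two ends of the path at B3LYP/def2-SVP//B3LYP-D3(BJ)/def2-SVP in the gas phase. The third level gives a 44.6 kcal/mol reaction energy in electronic energy between the minima at the two ends of the path at M06-2X/def2-TZVP//B3LYP-D3(BJ)/def2-SVP in the gas phase.

Then the shifts of the barrier, in the same order of levels. Set against B3LYP-D3(BJ)/def2-SVP, B3LYP/def2-SVP//B3LYP-D3(BJ)/def2-SVP moves the barrier, counted from the minimum at the reactant end of the path, by 0.7 kcal/mol, which counts as about the same, both in electronic energy in the gas phase. Set against B3LYP-D3(BJ)/def2-SVP, M06-2X/def2-TZVP//B3LYP-D3(BJ)/def2-SVP raises the barrier, counted from the minimum at the reactant end of the path, by 4.2 kcal/mol, both in electronic energy in the gas phase.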